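How far along its path does the saddle point of the step below lie, how does that go with the reaction energy, and where does the step stand among the steps of its class?

The groups at the reacting atoms can be read off the drawn reaction, `O=[c:8]1[o:1][n:4][c:5]([CH2:6]c2ccc(-c3cccc(F)c3)cc2)[o:3]1>>O=[C:8]=[O:1].Fc1cccc(-c2ccc([CH2:6][N:4]=[C:5]=[O:3])cc2)c1`. On the left of the arrow, C5 carries the methylene carbon C6, and C6 carries two hydrogens and a benzene ring. That ring bears a second benzene ring para to C6, and the second ring has a fluorine atom meta to the link between the two rings. C8 carries a carbonyl oxygen outside the ring and is bonded to O1 and O3. N4 carries no group of its own: its two neighbours are O1 and C5. O3 stands between C5 and C8, and O1 stands between C8 and N4. The heterocycle is a five-membered ring of two carbons, two oxygens and one nitrogen. On the right of the arrow stand carbon dioxide and the isocyanate, in which the methylene carbon sits on nitrogen.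

The step drawn here, read from left to right, is a loss of carbon dioxide from a dioxazolone to an isocyanate (the Lossen type).

Now the bonds, atom by atom. One bond forms and three break. C6-N4 forms, which places the methylene carbon on the ring nitrogen. C6-C5 breaks, which takes that same carbon off the ring carbon that held it. N4-O1 breaks, and C8-O3 breaks too. These two are the ring bonds that are cut, and the cuts leave two fragments: one holds C8, O1 and the carbonyl oxygen, the other holds N4, C5 and O3. In the first fragment O1-C8 rises to a double bond, and the fragment leaves as carbon dioxide. In the second, C5-O3 rises to a double bond. N4 stays bonded to C5, with C5 as the central carbon of the isocyanate and O3 as its terminal oxygen. The two benzene rings and the fluorine atom stand on both sides of the arrow as they are drawn, attached through C6 throughout.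

How far a bond has come means the share that it has made of its change in Wiberg bond order between the path's two ends; energies are electronic, at B3LYP-D3(BJ)/def2-SVP, in the gas phase, counted from the minimum at the reactant end of the path.

The barrier comes to 37.1 kcal/mol, the reaction energy to -43.7 kcal/mol.

At the saddle point C6-N4 measures 2.24 Å (bond order 0.12), C6-C5 measures 1.58 Å (bond order 0.80), N4-O1 measures 1.93 Å (bond order 0.35) and C8-O3 measures 2.16 Å (bond order 0.18).

On the mean the four forming and breaking bonds have come 45% of their way at the saddle point; the 65 steps of its class computed alike show a median of 45%, eight of ten between 44% and 46%: this step lies at that median.

Cut in two at their median reaction energy, -46.0 kcal/mol, these steps stand so: the more downhill half has its saddle points at a median of 45%, the other half at 46%: within a point of each other: in this class the two halves do not part; this step is of the less downhill half.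

Over 87 classes computed alike the classes' saddle points lie at a median of 27% in the most downhill third of the classes, by their median reaction energies (-107.9 kcal/mol to -31.5 kcal/mol), of 39% in the middle third and of 51% in the third at the uphill end (-9.5 kcal/mol to +39.7 kcal/mol); this step's class, at -46.0 kcal/mol, stands in the first third; for related steps textbooks know this direction, the more downhill the earlier the saddle point, as the Hammond postulate.

Within one point of the median of this step's class: there lie eight of ten or more of its steps, and so much a next step of the class has to allow for.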